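`Cl[C:9]#[N+:6][O-:5].C=CCOC(=O)[CH:7]=[CH2:4]`

Notes to self on the ring of atoms where everything happens. Going round, it is C9, N6, O5, C7, C4 and back to C9, so the reacting atoms form a ring of five. Three of them come from `Cl[C:9]#[N+:6][O-:5]`: the carbon C9 that carries the chlorine, the positively charged nitrogen N6, and the negatively charged oxygen O5. The other two come from `C=CCOC(=O)[CH:7]=[CH2:4]`: C7 is the alkene carbon attached to the ester carbonyl, and C4 is the terminal methylene carbon next to it. The allyl group on the ester oxygen has an alkene of its own, but it carries no labels and stays as it is in the product.

The product is `C=CCOC(=O)[C@H:7]1[O:5][N:6]=[C:9](Cl)[CH2:4]1`. Reading it against the starting materials: C9-C4 forms, O5-C7 forms. C9-N6 is drawn triple at the start and double in the product. C4-C7 drops to a single bond. The formal charges on N6 and O5 are gone in the product, and C7 becomes a stereocentre bearing the ester group, the ring oxygen and the ring methylene. At the transition state, the ester carbonyl is s-cis to the reacting C4-C7 double bond.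

Questions to carry along the path. Does the path have an intermediate on it or does it go through in one go? Where does the transition state lie in the stretch in which the bonds change? How long are the two new bonds there, and how high is the energy? What do the two new bonds look like once the energy has gone below the starting complex?

Conventions, said once: by bond order is meant the Wiberg bond order in the IAO basis. Also, energies are given in electronic energy at B3LYP-D3(BJ)/def2-SVP in the gas phase, unless something else is named, and a barrier is counted from the complex of the two partners.

On the overall shape, the path runs in one stage. That leaves a single saddle point to locate, and the transition state lies at 26% of the stretch of the path in which the bonds change. Judged by how far the bond changes have come, the transition state is early.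

What to look at in the molecule at that spot is the pair of gaps, from C9 across to C4 and from O5 across to C7. In the calculation, at 26% of the stretch of the path in which the bonds change the electronic energy at B3LYP-D3(BJ)/def2-SVP in the gas phase is 8.4 kcal/mol above the complex of the two partners, with C9-C4 at 2.26 Å (bond order 0.25), O5-C7 at 2.47 Å (0.15).

The top of the path corresponds to an 8.4 kcal/mol barrier in electronic energy above the complex of the two partners at B3LYP-D3(BJ)/def2-SVP in the gas phase. A single-point energy on the same geometry yields an 11.6 kcal/mol barrier in electronic energy above the complex of the two partners at ωB97M-V/def2-TZVP//B3LYP-D3(BJ)/def2-SVP in the gas phase.

Each new bond also has its own midpoint marker. For the carbon-carbon bond, C9-C4 reaches half of its change at 43% of the stretch of the path in which the bonds change. For the oxygen-carbon bond, O5-C7 reaches half of its change at 58% of that stretch.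

Next thing to check is a spot past both of those markers, on the product side of the path. Same two distances and bond orders to read, plus where the energy stands relative to the complex. The computed path shows that at 74% of the stretch of the path in which the bonds change the electronic energy at B3LYP-D3(BJ)/def2-SVP in the gas phase is 18.2 kcal/mol below the complex of the two partners, with C9-C4 at 1.63 Å (bond order 0.89), O5-C7 at 2.01 Å (0.60).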